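Which bonds have to be made and broken in `C=C[N:5]=[N+:1]=[N-:6].c1coc(C[C:9]#[CH:8])n1>>C=C[n:5]1[n:1][n:6][c:9](Cc2ncco2)[cH:8]1`?

The two bonds to be made are N5-C8 and N6-C9. The step drawn here, read from left to right, is a 1,3-dipolar cycloaddition of an azide to an alkyne.

The drawing marks no bond as broken outright. The azide on the left is a vinyl azide: N5 carries the vinyl group and is joined to N1, the central nitrogen with the formal positive charge, and N1 is joined to N6, the terminal nitrogen with the formal negative charge. The other molecule is a terminal alkyne with C8-C9 as its triple bond. C8, the end that N5 reaches, carries a hydrogen. C9, the end that N6 reaches, carries a methylene group, and that methylene links it to the carbon standing between the oxygen and the nitrogen of an oxazole ring. In the product, N5, N1, N6, C9 and C8 make up a five-membered ring of three nitrogens and two carbons, with N1-N6 and C8-C9 among its ring bonds, and the formal charges of the azide are gone.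

Barriers are heights above the separated molecules; a solvent model enters by single points alone, on the geometries optimised in the gas phase; barriers are told in electronic energy, at B3LYP-D3(BJ)/def2-SVP. This step's barrier stands at 15.6 kcal/mol in a conductor-like polarizable continuum model of acetonitrile and at 14.4 kcal/mol in the SMD (solvation model based on density) continuum model of acetonitrile; that makes a shift of -1.2 kcal/mol. Across the 465 steps counted in this class, the median shift of the barrier is -1.1 kcal/mol; eight of ten lie between -1.3 kcal/mol and -0.8 kcal/mol; this step, itself counted, lies within that span. As for a further step of this class, its barrier in the conductor-like model of acetonitrile less 1.1 kcal/mol stands for the one in the SMD model of acetonitrile; the margin that goes with the estimate is 0.3 kcal/mol, the span's greatest distance from the median; what the margin covers is the shift's spread among the counted steps, not a model's error. This step's barrier by the rule is 15.6 kcal/mol less 1.1 kcal/mol, which is 14.5 kcal/mol; computed in the SMD model of acetonitrile, the barrier is 14.4 kcal/mol, a distance of 0.1 kcal/mol, inside the margin; had nothing been taken off, 1.2 kcal/mol would lie between the two.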